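`CN1C[CH2:1][N:7]([C:3]([c:6]2[nH:2]c3cc(Cl)cc(Cl)c3[n:5]2)=[O:8])[CH2:4]C1`

Start at the methyl group, on the ring nitrogen at the far end of the piperazine. Walk round that ring through its methylene groups and you reach N7, held between C1 and C4. From N7 you step to the carbonyl carbon C3, which bears O8 and joins C6 of a benzimidazole carrying chlorine atoms on its benzene ring. Beside C6 lie N5 and the nitrogen that holds H2. Which bond moves? You can read it off the drawing: C3-N7. The step is a turn around the carbon-nitrogen bond of a tertiary amide. C4 and C1 trade places: C4 is on the side of O8 at the outset, C1 at the finish. OrbMol v2 (a neural network potential) provided coordinates and energies.

The forecaster held that C3-N7 had partial double-bond character, with the lone pair of N7 spread into the carbonyl, and reasoned that turning the bond would break this overlap and leave N7 pyramidal at the top. It took C1 and C4 for matching ring methylenes, and it thought the two ends would almost match in energy, apart from ring folding and the direction of the heteroaryl group. It judged that the electron-poor ring, with C6 flanked by nitrogens, would make C3 hungrier for donation from N7 and raise the barrier. Against that, it weighed the aromatic ring competing with N7 for the carbonyl, and the methylene opposite O8 crowding the heteroaryl group, and both seemed to lower the barrier. It also placed H2 on the side of O8 at the outset and supposed that the exposed lone pair of N7 could accept it at the top, which shaded the estimate down further. With nothing around the molecule to stabilise its polar start, the forecaster committed to a figure and pictured the axis stretching toward a single bond to a pyramidal nitrogen.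

What does the calculation give? Barriers start from the starting minimum, in gas-phase electronic energy. The molecule climbs a barrier of 21.2 kcal/mol. The path was traced from one starting conformer. On the barrier the forecaster said 15.0 kcal/mol, which is 6.2 kcal/mol too low. The end lies at 0.0 kcal/mol against the start, which counts as level. The drawing makes C4 and C1 equivalent: the two ends differ only in how the rest is folded. The potential was built to copy ωB97M-V with def2-TZVPD.

What happens to the axis? C3-N7 passes from 1.34 Å through 1.44 Å at the top to 1.34 Å. The guess for the axis at the transition state, 1.45 Å, lay 0.01 Å too long. And what does N7 do? At the top the total of the bond angles around N7 comes to about 335°; it is 360° at the outset and 360° at the finish. The dihedral angle O8-C3-N7-C1 runs from about -175° at the outset to 63° at the top and to about 0° at the finish. The torsion O8-C3-N7-C4 reads -63° at the top, against about 0° at the outset and about 175° at the finish. At the top both groups on N7 lean toward O8, one on each face of the carbonyl plane. At the outset C3-O8 is 1.23 Å, at the top 1.20 Å, at the finish 1.23 Å. Where does H2 go? H2···O8 reads 3.9 Å at the top, against 2.3 Å at the outset and 2.3 Å at the finish. C3-C6 turns as well on the way, and the tilt about C3-C6, counted from flat, reads about 0° at the top, against about 5° at the outset and about 5° at the finish. C3-C6 runs from 1.50 Å through 1.49 Å at the top to 1.50 Å. Only one of the two paths over the top was calculated.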